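On seeing the two structures, the forecaster thought of a cycloaddition in which a three-atom unit closes onto an alkene in one transition state. Before that reasoning can be weighed, the names must be fixed: partner A is `[CH2:8]=[N+:4](C)[N-:6]C(=O)OC`, which bears N4, N6 and C8, and partner B is `[CH2:3]=[CH:2]C(N)=O`, which bears C2 and C3. As drawn, C8 is a methylene carbon doubly bonded to the positively charged N4, which carries a methyl group. N6 carries the formal negative charge and a methyl carbamate group. In the other molecule, C2 bears the primary amide group and C3 is the terminal methylene carbon. The whole change is `COC(=O)[N-:6][N+:4](C)=[CH2:8].NC(=O)[CH:2]=[CH2:3]>>COC(=O)[N:6]1[N:4](C)[CH2:8][C@H:2](C(N)=O)[CH2:3]1`. C8-C2 forms and N6-C3 forms, and a ring of five atoms results. C8-N4 drops to a single bond, and C2-C3 drops to a single bond.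

What did the forecaster make of the two ends of each molecule? The forecaster reasoned that N6 would be the most nucleophilic terminus of its molecule. It reasoned that C3 would be the most electrophilic alkene carbon, because the amide carbonyl should pull density from it through the double bond. The forecaster therefore expected the nitrogen-carbon contact to be the tighter of the two at the transition state, and it expected the carbon-carbon contact to be the looser one. On the barrier, the forecaster argued that the carbamate group should stabilise its molecule by spreading the negative charge, so that the climb would be neither tiny nor forbidding. It thought that the amide-bearing alkene should bring the climb down somewhat. On the look of the transition state, the forecaster pictured one contact about midway and the other still long, with heat expected to be released. It concluded that the transition state would be central.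

What has to be known to test this? The geometry of the saddle point, which is endo and has the amide carbonyl s-cis to the C2-C3 double bond, comes before anything else. As to the course of the path, the path has a single stage. The optimised saddle point has C8-C2 measuring 2.41 Å at the transition state. The forecast of 2.40 Å for C8-C2 came out 0.01 Å too short, which counts as a hit. The second distance to ask about belongs to the nitrogen end, and the same structure shows N6-C3 measuring 2.09 Å. For that contact, the forecast of 2.15 Å for N6-C3 came out 0.06 Å too long, which counts as a hit. For scale, the ring as finally closed has C8-C2 measuring 1.57 Å at the product end of the path and N6-C3 measuring 1.47 Å.

How high is the climb? An energy means nothing until its convention is named: energies are given in enthalpy at ωB97X-D/def2-TZVP//B3LYP-D3(BJ)/def2-SVP in the gas phase, unless something else is named, and a barrier is counted from the complex of the two partners. A sceptic will also ask how the figure depends on the method, and here keeping the structures of the saddle point and of the minima on both sides as B3LYP-D3(BJ)/def2-SVP gave them, the barrier in enthalpy above the complex of the two partners in the gas phase is 3.5 kcal/mol at B3LYP-D3(BJ)/def2-SVP, 5.8 kcal/mol at B3LYP-D3(BJ)/def2-TZVP, 5.9 kcal/mol at ωB97M-V/def2-TZVP, 6.1 kcal/mol at ωB97X-D/6-311+G(d,p) and 6.9 kcal/mol at ωB97X-D/def2-TZVP. What lies on the other side of the saddle point? The calculation finds a -40.0 kcal/mol reaction energy in enthalpy between the minima at the two ends of the path at ωB97X-D/def2-TZVP//B3LYP-D3(BJ)/def2-SVP in the gas phase. Back at the saddle point, the climb comes out as a barrier in enthalpy above the complex of the two partners at ωB97X-D/def2-TZVP//B3LYP-D3(BJ)/def2-SVP in the gas phase that comes to 6.9 kcal/mol. The blind forecast of 12.0 kcal/mol for the barrier in enthalpy above the complex of the two partners at ωB97X-D/def2-TZVP//B3LYP-D3(BJ)/def2-SVP in the gas phase came out 5.1 kcal/mol too high.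

Distances alone do not tell how far the bonding has changed, and for that a definition is needed: by bond order is meant the Wiberg bond order in the IAO basis, by charge the IAO charge, at B3LYP-D3(BJ)/def2-SVP. At the carbon end, C8-C2 has made 24% of its change in bond order at the transition state. At the nitrogen end, N6-C3 has made 34% of its change in bond order. The two bonds that were double in the starting molecules can be asked about as well, and they show a bond order of 1.47 for C8-N4 and a bond order of 1.51 for C2-C3. A single measure over both new bonds is also available: on average the two forming bonds stand at 29% of their change in bond order. On where the saddle point lies along the path, the blind forecast that the transition state would be central does not hold: this is an early transition state.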